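`O=[N+]([O-])c1ccc([C:4]#[N+:8][CH2-:1])cc1.FC(F)(F)[C:2]#[CH:5]`

We start with what is drawn on the board. C4 carries a benzene ring with a nitro group at the opposite ring position, and C4 is triple-bonded to N8, which has a positive formal charge. N8 is joined to C1, a methylene end with a negative formal charge. On the other partner, C2 carries the trifluoromethyl group, C5 carries a hydrogen, and a triple bond joins the two. Written out, the step is `O=[N+]([O-])c1ccc([C:4]#[N+:8][CH2-:1])cc1.FC(F)(F)[C:2]#[CH:5]>>O=[N+]([O-])c1ccc([C:4]2=[N:8][CH2:1][CH:5]=[C:2]2C(F)(F)F)cc1`.

The step drawn here, read from left to right, is a 1,3-dipolar cycloaddition of a nitrile ylide to an alkyne.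

Reading across, we see two new bonds, C4-C2 and C1-C5, and a ring of five atoms in the product. C4-N8 is drawn triple on the left and double on the right, and so is C2-C5. In the product, C2 with its trifluoromethyl group is bonded to C4, and C5 with its hydrogen is bonded to C1. At the saddle point between these ends, the reacting atoms form a ring of five atoms. We have that saddle point and the minima on both sides optimised at B3LYP-D3(BJ)/def2-SVP, and every other level on our list is a single point on those geometries.

So we have three questions. What does each change of level do to the barrier of this one saddle point? How high is that barrier at each level? And what reaction energy belongs to each level?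

What follows is electronic energy at B3LYP-D3(BJ)/def2-SVP in the gas phase wherever nothing else is named, with each barrier counted from the complex of the two partners.

We take the three single points one at a time, each set against the level of the geometry. For the first of them, in electronic energy in the gas phase, the change from B3LYP-D3(BJ)/def2-SVP to B3LYP/6-31G(d)//B3LYP-D3(BJ)/def2-SVP raises the barrier, counted from the complex of the two partners, by 1.4 kcal/mol. For the second, in electronic energy in the gas phase, the change from B3LYP-D3(BJ)/def2-SVP to B3LYP-D3(BJ)/def2-TZVP//B3LYP-D3(BJ)/def2-SVP moves the barrier, counted from the complex of the two partners, by 0.5 kcal/mol, which counts as about the same. For the third, in electronic energy in the gas phase, the change from B3LYP-D3(BJ)/def2-SVP to M06-2X/6-311+G(d,p)//B3LYP-D3(BJ)/def2-SVP moves the barrier, counted from the complex of the two partners, by 0.5 kcal/mol, which counts as about the same.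

Now we write up the barriers themselves, in the same order of levels, with the level of the geometry at the head of the list. On the geometries optimised at B3LYP-D3(BJ)/def2-SVP, the saddle point's and those of the minima on both sides, the barrier in electronic energy above the complex of the two partners in the gas phase comes to 3.6 kcal/mol at B3LYP-D3(BJ)/def2-SVP, 5.1 kcal/mol at B3LYP/6-31G(d), 4.1 kcal/mol at B3LYP-D3(BJ)/def2-TZVP and 4.1 kcal/mol at M06-2X/6-311+G(d,p).

That leaves the two ends of the path. For the closing of the ring, we write down a reaction energy in electronic energy between the minima at the two ends of the path at B3LYP-D3(BJ)/def2-SVP in the gas phase that comes to -93.7 kcal/mol. Beside it we put a reaction energy in electronic energy between the minima at the two ends of the path at B3LYP/6-31G(d)//B3LYP-D3(BJ)/def2-SVP in the gas phase that comes to -93.5 kcal/mol. The next line on the board holds a reaction energy in electronic energy between the minima at the two ends of the path at B3LYP-D3(BJ)/def2-TZVP//B3LYP-D3(BJ)/def2-SVP in the gas phase that comes to -89.0 kcal/mol. The line below it holds a reaction energy in electronic energy between the minima at the two ends of the path at M06-2X/6-311+G(d,p)//B3LYP-D3(BJ)/def2-SVP in the gas phase that comes to -96.0 kcal/mol.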